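Start with the drawing and the groups on its reacting atoms: `C[OH:9].[H]/N=[C:8](\C)[CH2:2]C>>C[CH3:2].[H]/N=[C:8](\C)[O:9]C`. A class here gathers steps in which the same bonds change; in this step a carbon-hydrogen bond forms, a carbon-oxygen bond forms, a carbon-carbon bond breaks and a hydrogen-oxygen bond breaks; its fellow members are steps that start from two molecules, from a public data set, recomputed here. For the class it counts which bonds change and which of them share an atom, nothing else in the molecules; no member has more than 10 non-hydrogen atoms.

Now you can take the two molecules in turn. What sits at O9? One molecule is methanol, and its O9 bears a methyl group and H9. What sits at the reacting carbons? The other molecule is a neutral imine with four carbons. You find C8 at its centre: this carbon has a double bond to a nitrogen that bears one hydrogen, and it also bears a methyl group and C2. Look next at C2, a methylene carbon: besides its bond to C8 it bears two hydrogens and a methyl group. Neither molecule carries a formal charge.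

Which atoms does each molecule bring to the step? Methanol brings O9 and H9, and the imine brings C2 and C8. Inside methanol, O9-H9 breaks; inside the imine, C2-C8 breaks. Between the two molecules, C2-H9 forms and C8-O9 forms. What do the reacting atoms make at the saddle point? They form a ring of four atoms: O9, H9, C2 and C8.

What is new in the products? You now have ethane, in which C2 bears the former H9, and a methyl imidate, in which C8 bears O9 and O9 bears the methyl group from methanol.

In this class two molecules meet at the saddle point; level, geometries and harmonic frequencies: B3LYP-D3(BJ)/def2-SVP; ideal gases, 298.15 K, 1 atm each; barriers count from the separated molecules. From electronic to Gibbs free energy a barrier adds three changes: zero-point energy, thermal enthalpy, and entropy times minus the temperature. This step's barrier goes from 74.0 kcal/mol in electronic energy to 82.0 kcal/mol in free energy: by +8.0 kcal/mol. The entropy term alone comes to +12.1 kcal/mol: at the saddle point two molecules move as one unit, and free motion has turned into vibration. Four in five of 66 counted steps of the class show a correction from +6.5 kcal/mol to +9.8 kcal/mol, median +7.8 kcal/mol; this step's correction lies inside that range. With 7.8 kcal/mol added, the electronic barrier met the barrier in free energy within 2.0 kcal/mol in at least four of five counted steps; the same serves for a further step of the class. Applied here the rule yields 81.8 kcal/mol, the calculation 82.0 kcal/mol; that leaves 0.2 kcal/mol, which is inside the margin.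

How often such an estimate holds was counted on some computed cases of the class; for further cases it may hold less often.

B3LYP-D3(BJ)/def2-SVP puts this step's electronic barrier too low: on the same geometries ωB97M-V/def2-TZVP gives 82.1 kcal/mol.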